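A: Begin with what the forecaster could see: the drawn reactant `C#[C:7]/[C:8](C)=[CH:4]\[CH:6](O)[OH:2]`, the three products `O=CO`, `C#CC` and `C#C`, the list of bonds that change, and the method. It saw no energy and no distance.

B: What do the drawings alone say?

A: The reacting atoms H2, O2, C6, C4, C8 and C7 form a ring of six. C7-H2 forms. O2-H2 breaks, C6-C4 breaks and C8-C7 breaks. C6-O2 rises to a double bond, and C4-C8 rises to a triple bond. One molecule gives three.

B: How did the forecaster get from there to a barrier height?

A: The forecaster reasoned that two carbon-carbon bonds are given up against one carbon-hydrogen bond and one carbonyl pi bond. It reasoned that the products should therefore lie above the reactant, and that the barrier should be pushed up with them. The forecaster judged the alkyne carbon a poor place to receive a hydrogen.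

B: And the geometry?

A: The forecaster thought the second hydroxyl group on C6 would support the growing carbonyl, so that C6-C4 should be long at the saddle point. It expected O2-H2 to be stretched, with the hydrogen roughly between its two partners. The forecaster concluded that the transition state would be central.

B: Then the calculation. Geometry, please, ahead of energies.

A: The saddle point shows 1.14 Å for C7-H2 and 1.50 Å for O2-H2 and 2.00 Å for C6-C4 and 2.01 Å for C8-C7 at the transition state. On the two carbon-carbon bonds, C6-C4 at the transition state, 2.00 Å, and C8-C7, 2.01 Å, are about the same.

B: Lengths of different bond types are awkward to set side by side. What about bond orders?

A: A word on definitions: the bond orders are of Wiberg's kind, in the IAO basis and the charges are IAO charges, at B3LYP-D3(BJ)/def2-SVP on the data set's geometries. On how far each has come: C7-H2 has made 75% of its change in bond order at the transition state, and O2-H2 has made 77% of its change in bond order. For the carbon-carbon pair, C6-C4 has made 55% of its change in bond order, and C8-C7 has made 65% of its change in bond order.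

B: So how does the hydrogen transfer stand against C6-C4?

A: At the transition state, O2-H2 is further along than C6-C4, and C7-H2 is further along than C6-C4 at the transition state. Over the set, on average the four forming and breaking bonds stand at 68% of their change in bond order at the transition state. The calculation also gives a synchronicity of 0.92 at the transition state.

B: Where does the charge sit in the ring?

A: The calculation puts -0.49 e on O2 at the transition state and 0.36 e on C6.

B: Now the energies. Under which convention?

A: For the energies, what follows is electronic energy at B3LYP-D3/TZVP in the gas phase wherever nothing else is named, with each barrier counted from the reactant as the data set optimised it on its own. The energies are the RGD1 data set's own, at B3LYP-D3/TZVP; the set assigned the saddle point to this reaction with a trained classifier and reports no path followed from it at a DFT level; bond orders and charges are ours, at B3LYP-D3(BJ)/def2-SVP on the data set's geometries. The calculation gives an 83.5 kcal/mol barrier in electronic energy at B3LYP-D3/TZVP in the gas phase (above the reactant as the data set optimised it on its own).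

B: And the two sides against each other?

A: The calculation gives a reaction energy of 41.3 kcal/mol in electronic energy at B3LYP-D3/TZVP in the gas phase (between the molecules of the two sides, each as the data set optimised it on its own). For the back reaction it gives a 42.3 kcal/mol reverse barrier in electronic energy at B3LYP-D3/TZVP in the gas phase (above the separate products, each as the data set optimised it on its own).

B: Then take the guesses one by one. The height?

A: On the height, the blind forecast of 50.0 kcal/mol for the barrier in electronic energy at B3LYP-D3/TZVP in the gas phase (above the reactant as the data set optimised it on its own) came out 33.5 kcal/mol too low.

B: The hydroxyl bond?

A: For that distance, the blind forecast of 1.30 Å for O2-H2 at the transition state came out 0.20 Å too short.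

B: The carbon-carbon bond next to the diol carbon?

A: There, the forecast of 2.15 Å for C6-C4 came out 0.15 Å too long, which counts as a hit.

B: And the position of the saddle point?

A: On that, the blind forecast that the transition state would be central does not hold: this is a late transition state.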